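Groups first, straight off the drawing: `COC(=O)[C:2]#[N+:8][S-:5].CC/[CH:3]=[CH:1]/C=O>>CC[C@@H:3]1[S:5][N:8]=[C:2](C(=O)OC)[C@H:1]1C=O`. On the left stands a nitrile sulfide, a chain of three atoms: C2, N8, S5. C2 carries the methyl ester group and is triple-bonded to N8. N8 bears the formal plus charge and S5 the formal minus charge, and S5 is the terminal atom, bonded to N8 alone. The other partner is an unsaturated aldehyde with a trans double bond between C1 and C3. C1 carries the formyl group, C3 carries the ethyl group, and each of the two has one hydrogen.

Now the connections. The product joins C2 to C1 and S5 to C3, so each end of the three-atom chain is bonded to one former alkene carbon. Of the two ways the ends can pair, this step puts the sulfur on the ethyl-bearing carbon and the ester-bearing carbon on the formyl-bearing carbon. Two bonds form, C2-C1 and S5-C3, and none is drawn as breaking. C1-C3 drops to a single bond. C2-N8, drawn triple on the left, is drawn double on the right. The sulfur-nitrogen bond stays in place, drawn single on both sides. The product is drawn with no formal charges. Its ring has one sulfur, one nitrogen and three carbons, five members in all; going round it: C3, S5, N8, C2, C1, and back to C3. C1 and C3 are both drawn as defined stereocentres.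

Each number in a solvent rests on single points at the gas-phase geometries, in electronic energy at B3LYP-D3(BJ)/def2-SVP, and is set against the gas phase; the barrier is counted from the complex of the two partners; up to 0.5 kcal/mol counts as about the same. The calculation gives this step a barrier of 7.0 kcal/mol in the gas phase. For acetonitrile, the conductor-like model raises the barrier by 0.4 kcal/mol; SMD raises it by 0.8 kcal/mol: the first counts as about the same as in the gas phase. For toluene, the conductor-like model raises the barrier by 0.2 kcal/mol; SMD raises it by 0.9 kcal/mol: the first counts as about the same as in the gas phase. In the conductor-like model the barrier comes out about the same in acetonitrile and in toluene: 0.2 kcal/mol apart. The ester, formyl and ethyl groups keep all their own bonds as drawn. By charge is meant the IAO charge. The labelled atoms as drawn are C1 and C3 of the alkene, C2 and N8 of the nitrile sulfide and its terminal S5, and at them C2-C1 and S5-C3 form, C1-C3 drops to a single bond and C2-N8 goes from drawn triple to drawn double. Signs aside, the labelled atoms bear 0.18 e more charge at the transition state than at the reactant end of the path. Take 100 steps computed alike whose labelled atoms bear over 0.10 e more charge, signs aside, at the transition state: acetonitrile in the conductor-like model lowers the barrier in 64 of them, leaves it about the same in 21 and raises it in 15; this step is among the 21 with about the same barrier; in SMD acetonitrile raises this step's barrier.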